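How high is the barrier in this step? Before you answer, turn to the drawing.

`[Pd+:5]([c:1]1cc(NC(c2ccc(cc2)C(C)(C)C)=O)c(C(O)=O)nc1-c1ccccc1)(<-[OH:6][B-:3](O)([c:4]1cccs1)O)<-[P:2](C)(C)c1ccccc1>>[Pd:5](<-[OH:6][B:3](O)O)([c:1]1c(-c2ccccc2)nc(c(c1)NC(c1ccc(C(C)(C)C)cc1)=O)C(=O)O)([c:4]1sccc1)<-[P:2](C)(c1ccccc1)C`

A neural network potential named OrbMol v2 supplied both energies and geometries.

Read the left side first. Pd5 carries a positive charge and holds C1, a carbon of a pyridine ring. That ring also bears a phenyl group beside C1, a carboxylic acid beside the ring nitrogen, and an amide leading to a tert-butylphenyl group. B3 carries a negative charge, hydroxyl groups, and a thienyl ring attached through C4. O6, on boron, gives its electrons to the metal. Now look across the arrow: the thienyl ring sits on Pd5, and B3 holds oxygens alone, with O6 still on the metal. The thienyl ring is the group that moves. The step is a transmetalation from boron to palladium.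

What is the phosphine? The phosphine is dimethylphenylphosphine, bound through P2. Does C4 touch the metal before the step begins? The drawing leaves it out, but C4 bridges B3 and Pd5 from the start. Which bonds change? The bond Pd5-C4 is completed, and C4-B3 is lost.

How do the atoms on Pd5 arrange themselves? At the saddle point the four atoms on Pd5 pair off, C4 across from P2 and O6 across from C1. The angle P2-Pd5-C4 is 173° at the transition state and 173° in the second minimum.

Now follow the moving carbon. Pd5-C4 runs from 2.30 Å in the first minimum to 2.14 Å at the saddle point and to 2.04 Å in the second minimum. In the first minimum C4-B3 is 1.67 Å, at the saddle point 1.97 Å. What does O6 do? Pd5-O6 is 2.13 Å in the first minimum and 2.15 Å in the transition structure. B3-O6 goes from 1.54 Å in the first minimum to 1.48 Å in the transition state and to 1.40 Å in the second minimum. And the shape at boron? The sum of the three oxygen-boron-oxygen angles at B3 is 331° in the first minimum, 343° at the transition state and 360° in the second minimum. Does the pyridine carbon take part? Pd5-C1 is 1.97 Å in the first minimum, 1.98 Å in the transition structure and 1.97 Å in the second minimum.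

The potential was built to copy ωB97M-V in def2-TZVPD. Now return to your opening question. Gas-phase electronic energy is meant, measured from the starting minimum. The step crosses an 8.4 kcal/mol barrier. The path began from a single initial conformer. The second minimum faces a barrier of 13.9 kcal/mol for the way back. Counted from the start, the final form is 5.5 kcal/mol lower. No further arrangement of the groups round palladium was computed.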